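On seeing `[H]/N=[C:5](/[O:7]C)[C:3](O)=[CH2:1]` beside `C[O:7][CH2:1][C:3](O)=[C:5]=N`, the forecaster thought of a methoxy group that wanders across a frame of three carbon atoms. The drawn structures say this much: O7 is bonded to C5 in the reactant and to C1 in the product. C1-O7 forms and C5-O7 breaks. C1, C3, C5 and O7 make up the ring of four atoms in which this happens.

What would such a shift cost? The forecaster reasoned that a migration over a single allyl unit would have no easy route of the allowed kind. It reasoned that the oxygen would have to slide along the carbon frame with both partial bonds stretched, so the climb should exceed that of a pericyclic rearrangement over a wider frame. The forecaster thought that the hydroxyl group on C3 and the nitrogen on C5 would feed electron density toward C5 as the oxygen departs. That help was expected to take something off the cost, but it was expected to leave the step a hard one.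

How would the saddle point look? The forecaster argued that one bond would break as the other forms, so the two partial carbon-oxygen bonds should be of like length. It expected the breaking bond to be slightly the shorter of the two. The forecaster concluded that the transition state would be central.

Now the geometry. In the optimised reactant O7 is held to C5 with a C5-O7 distance of 1.34 Å at the reactant end of the path. At the saddle point the optimised structure has a C5-O7 distance of 1.60 Å at the transition state. For this bond, the forecast of 1.95 Å for C5-O7 is 0.35 Å longer than the calculated value.

The new contact is the next thing to ask about. The calculation finds a C1-O7 distance of 1.76 Å, and the path ends with a C1-O7 distance of 1.40 Å at the product end of the path. The blind forecast of 2.05 Å for C1-O7 at the transition state is 0.29 Å longer than the calculated value.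

How does the saddle point move? It carries a single imaginary frequency of 741i cm-1, and C1-O7 makes up 80% of the stretching of the two forming and breaking bonds in the imaginary mode.

How far have the bonds come? A convention is needed here: charges are IAO charges and bond orders are Wiberg bond orders in the IAO basis, at B3LYP-D3(BJ)/def2-SVP. By this count C1-O7 has covered 59% of the way to its product bond order at the transition state, while C5-O7 has covered 40% of the way to its product bond order. Across the pair, on average the two forming and breaking bonds stand at 50% of their change in bond order. On the place of the saddle point along the path, the blind forecast that the transition state would be central holds: the transition state is central.

What remains is the height. For the energies, the level is ωB97M-V/def2-TZVP//B3LYP-D3(BJ)/def2-SVP in the gas phase and the energies are given in electronic energy, unless something else is named; a barrier is counted from the minimum at the reactant end of the path. The end point of the path is set by a reaction energy in electronic energy between the minima at the two ends of the path at ωB97M-V/def2-TZVP//B3LYP-D3(BJ)/def2-SVP in the gas phase that comes to 32.3 kcal/mol. The climb itself comes out as a barrier of 87.0 kcal/mol in electronic energy above the minimum at the reactant end of the path at ωB97M-V/def2-TZVP//B3LYP-D3(BJ)/def2-SVP in the gas phase. As to that height, the blind forecast of 46.0 kcal/mol for the barrier in electronic energy above the minimum at the reactant end of the path at ωB97M-V/def2-TZVP//B3LYP-D3(BJ)/def2-SVP in the gas phase lies 41.0 kcal/mol under the calculated value.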